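`C[C:1]1([N:2]=[N+:6]=[CH-:9])[N:7]=[C:4]1N`

A: Start with the bonds. C4-C9 forms and C4-C1 breaks. The starting material is `C[C:1]1([N:2]=[N+:6]=[CH-:9])[N:7]=[C:4]1N`, the product `C[c:1]1[n:2][n:6][cH:9][c:4](N)[n:7]1`.

B: Let me read the reactant as drawn. C1 carries a methyl group and sits in a three-membered ring with N7 and C4. C4 carries the amino group and is double-bonded to N7. From C1 a chain runs outward through N2 and N6 to C9, with a formal positive charge on N6 and a formal negative charge on C9.

A: Yes. In the product the six ring atoms are C1, N2, N6, C9, C4 and N7. C4 keeps N7 and the amino group and takes C9 as its new neighbour, while C1 keeps N2, N7 and the methyl group.

B: So the small ring opens and the chain end closes onto C4. Which atoms make up the ring at the saddle point?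

A: C1, N2, N6, C9 and C4, five reacting atoms. N7 is a spectator to that count, though it stays bonded to both carbons.

B: Then my questions. Where along the path does the transition state lie? How high is it? And do the making and the breaking at C4 go as one event or as two?

A: Two conventions before any number. One: bond orders are Wiberg bond orders in the IAO basis. Two: what follows is electronic energy at B3LYP-D3(BJ)/def2-SVP in the gas phase wherever nothing else is named, with each barrier counted from the minimum at the reactant end of the path.

B: Fine. Take me to the top of the profile, and look at C4 there, the atom that both bonds share.

A: In the calculation, at 19% of the stretch of the path in which the bonds change the electronic energy at B3LYP-D3(BJ)/def2-SVP in the gas phase is 18.8 kcal/mol above the minimum at the reactant end of the path, with C4-C9 at 2.15 Å (bond order 0.31), C4-C1 at 1.56 Å (0.79).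

B: Is that point the saddle point itself?

A: It is: the transition state comes at 19% of the stretch of the path in which the bonds change.

B: And the height, stated as a barrier?

A: The path's own value is a barrier of 18.8 kcal/mol in electronic energy above the minimum at the reactant end of the path at B3LYP-D3(BJ)/def2-SVP in the gas phase. On the same geometries, the second method gives a barrier of 17.5 kcal/mol in electronic energy above the minimum at the reactant end of the path at ωB97M-V/def2-TZVP//B3LYP-D3(BJ)/def2-SVP in the gas phase.

B: Now move on past the top. I want to see C4 again, with the same two distances and the same two bond orders, at the middle of the stretch.

A: There, at 50% of the stretch of the path in which the bonds change the electronic energy at B3LYP-D3(BJ)/def2-SVP in the gas phase is 10.5 kcal/mol below the minimum at the reactant end of the path, with C4-C9 at 1.70 Å (bond order 0.84), C4-C1 at 1.83 Å (0.27).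

B: The reader can set those two points side by side. That leaves my last question, the one on sequence. Is there any separation between the closing of the six-membered ring and the opening of the three-membered one?

A: The computed path has an answer for that pair of bonds: along the path C4-C9 and C4-C1 change together.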